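What sits on the reacting atoms? The reaction is drawn as `CC(C)O[C@H:7]([O:5][CH:9]=[CH2:6])[CH:2]=[CH2:3]>>CC(C)O/[CH:7]=[CH:2]\[CH2:3][CH2:6][CH:9]=[O:5]`. C7 carries a hydrogen and three groups: the isopropoxy group, the oxygen O5, and the vinyl group made of C2 and C3. It is the stereocentre of the reactant. On its other side O5 carries a second vinyl group, made of C9 and C6. C3 and C6 are the two methylene ends, and neither bears a substituent. The isopropyl part stands outside the reacting atoms, joined to C7 through its own oxygen.

How are these atoms connected? Read from one methylene end to the other, the reactant holds an open chain of six atoms: C3, C2, C7, O5, C9, C6. A double bond stands at each end of this chain, C2-C3 at one end and C6-C9 at the other. The single bond O5-C7 stands in its middle.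

What has to happen to reach the product? The two methylene ends must join, and C6-C3 forms as the new bond. O5-C7 breaks. One bond forms and one breaks, and the double bonds of the chain shift to new positions.

What does the product look like? It is an open chain again, now running C7, C2, C3, C6, C9, O5. C9 and O5 are the aldehyde group at one end. At the other end, C7 keeps its hydrogen and the isopropoxy group and is doubly bonded to C2. C7 is no stereocentre in the product. The isopropoxy oxygen and C3 are drawn cis across the C7-C2 double bond. C3 and C6 are now two methylene groups in a row.

What shape do the atoms take on the way? The whole change is one step with one saddle point. At that saddle point the six reacting atoms form a ring, and the calculation finds it a chair.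

Each number in a solvent rests on single points at the gas-phase geometries, in electronic energy at B3LYP-D3(BJ)/def2-SVP, and is set against the gas phase; the barrier is counted from the minimum at the reactant end of the path; up to 0.5 kcal/mol counts as about the same. In the calculation this step has a barrier of 23.1 kcal/mol in the gas phase.

Acetonitrile lowers the barrier by 1.6 kcal/mol in the conductor-like model and lowers it by 1.7 kcal/mol in SMD. Toluene lowers the barrier by 0.9 kcal/mol in the conductor-like model and lowers it by 1.1 kcal/mol in SMD. Acetonitrile leaves the barrier 0.7 kcal/mol below where toluene leaves it, both in the conductor-like model.

The charges are IAO charges. The labelled atoms are the six atoms of the chain as drawn, C3, C2, C7, O5, C9 and C6: C6-C3 forms, O5-C7 breaks, C9-O5 rises to a double bond, C7-C2 rises to a double bond, C6-C9 drops to a single bond and C2-C3 drops to a single bond. At the transition state the labelled atoms bear about as much charge, signs aside, as at the reactant end of the path. Of every 100 steps computed alike whose labelled atoms bear about as much charge, signs aside, at the transition state, acetonitrile in the conductor-like model lowers the barrier in 51, leaves it about the same in 33 and raises it in 16: this step is one of the 51 with the lower barrier; in SMD acetonitrile lowers this step's barrier.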